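`C/[CH:1]=[C:4](\N)[C@H:6](C)[CH:9]=O>>C[C@H:1]([CH:9]=O)/[C:4](N)=[CH:6]\C`

As drawn, this is an enamine: a carbon-carbon double bond carrying an amino group, next to a methyl-bearing stereocentre that holds a formyl group. The formyl group walks across the three-carbon unit to the alkene end. C9-C1 forms and C6-C9 breaks, and the double bond ends up on the other side of the amino-bearing carbon.

In the order reactant end of the path, transition state, product end, the bonds that change have these Wiberg orders (IAO basis, at B3LYP-D3(BJ)/def2-SVP): C9-C1 0.02, 0.59, 0.96; C6-C9 0.97, 0.58, 0.03; C6-C4 0.98, 1.14, 1.76; C4-C1 1.75, 1.16, 0.97.

C9 is the formyl carbon, attached at the start to the methyl-bearing carbon C6 and at the end to the former alkene carbon C1; in the calculation, of the bonds that form or break, C9-C1, which forms, has come furthest at the transition state, 61% of its change in bond order, and C6-C9, which breaks, least, 41%.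

Over the bonds that form or break (C9-C1 and C6-C9), and not over those that only change their order, the synchronicity at the transition state comes to 0.80; at 1 all of them would have gone through the same share of their change in bond order.

The transition state has a single imaginary frequency of 718i cm-1; of the stretching of the two forming and breaking bonds in that mode C6-C9 makes up the largest share, 53%.

The IAO charges on the labelled atoms, at B3LYP-D3(BJ)/def2-SVP, in e, again at the reactant end of the path, the transition state and the product end: C9 0.27, 0.22, 0.27; C6 -0.15, -0.21, -0.21; C4 0.11, 0.21, 0.10; C1 -0.24, -0.21, -0.15.

C4 is the carbon that carries the amino group and sits between C6 and C1, opposite the formyl carbon in the ring of four reacting atoms. The computed charges show that C4 is more positive at the transition state than at either end of the path: by 0.10 e than at the reactant end, by 0.11 e than at the product end.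

Added up over the changing bonds that end at one atom, the Wiberg orders at the reactant end of the path, at the transition state and at the product end come to: C4 (C6-C4 and C4-C1): 2.73, 2.30, 2.73, lowest at the transition state.

Where a labelled carbon or hydrogen atom with two or more changing bonds is more positive at the transition state than at either end of the path, the sum of these bonds' orders is lowest at the transition state, by 0.10 or more against both ends, in 84 of every 100 such atoms in the steps computed for this set as this one was, neither lowest nor highest by that much in 15, and highest in 1; C4 belongs to the 84 with the lowest sum at the transition state.

For the formyl group's walk from C6 to C1 the calculation gives a barrier of 47.9 kcal/mol in electronic energy above the minimum at the reactant end of the path at ωB97M-V/def2-TZVP//B3LYP-D3(BJ)/def2-SVP in the gas phase.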